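The bonds that have to be made and broken are read from the labelled reaction `C=C/[CH:1]=[N+:7](/C)[O-:4].c1coc([C:9]#[N:6])n1>>C=C[C@@H:1]1[N:7](C)[O:4][C:9](c2ncco2)=[N:6]1`. As drawn, from left to right, this step is a 1,3-dipolar cycloaddition of a nitrone to a nitrile. C1-N6 and O4-C9 are the two bonds that form. The nitrone `C=C/[CH:1]=[N+:7](/C)[O-:4]` holds its reacting atoms in a chain of three: C1, N7 and O4. C1 bears one hydrogen and a vinyl group and is doubly bonded to N7. N7 bears a methyl group and the formal positive charge. O4, singly bonded to N7, bears the formal negative charge. The two ends of this chain are C1 and O4. The nitrile `c1coc([C:9]#[N:6])n1` supplies the triple bond between C9 and N6. C9 is attached to an oxazole, a five-membered ring with one oxygen and one nitrogen, at the ring carbon that stands between these two ring atoms. N6 is the end atom of the cyano group and carries no substituent. The pairing is carbon of the nitrone to nitrogen of the nitrile, and oxygen of the nitrone to carbon of the nitrile. No bond breaks: every pair of atoms bonded in the reactants stays bonded in the product. The double bond of the vinyl group and the oxazole ring are drawn alike on both sides. A new ring runs through C1, N7, O4, C9 and N6. In it, C1-N7 drops to a single bond and N6-C9 drops to a double bond. C1 is now a stereocentre bearing hydrogen, the vinyl group, N7 and N6. The formal charges are gone, and C9 bears the oxazole, O4 and the double bond to N6. The geometries come from B3LYP-D3(BJ)/def2-SVP; the barriers, electronic energies in the gas phase, count from the separated molecules. The barrier of this step: 11.6 kcal/mol at B3LYP-D3(BJ)/def2-SVP; 12.6 kcal/mol at ωB97M-V/def2-TZVP; the move, +1.0 kcal/mol. Of its class 51 steps are computed alike: for them that move has a median of +3.2 kcal/mol, and eight of ten lie between +1.7 kcal/mol and +4.0 kcal/mol: this step lies under the lower end of that span. The barrier at B3LYP-D3(BJ)/def2-SVP with the class's median added came within 1.5 kcal/mol of the barrier at ωB97M-V/def2-TZVP in eight of ten or more of these steps: allow for as much on a next step of the class. For this step the sum is 14.8 kcal/mol and the barrier at ωB97M-V/def2-TZVP 12.6 kcal/mol: 2.2 kcal/mol apart, outside the allowance; without the median added the miss is 1.0 kcal/mol; this step is one of the 51 steps counted.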